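On seeing the two aldehyde groups in one chain, the forecaster thought of an internal hydride shift that should close a lactone. What has to be known before that thought can carry a number? To begin with, which atoms change partners.

The reactant is `NC(N)(C[CH:7]=O)[CH:5]=[O:4]` and the product is `NC1(N)C[C:7](=O)[O:4][CH2:5]1`. In the reactant H7 sits on C7, and C5 is doubly bonded to O4. In the product the former H7 sits on C5, and O4 is a ring atom between C5 and C7. So C7-H7 breaks, C5-H7 forms, C7-O4 forms, and C5-O4 drops to a single bond. The reacting atoms C7, H7, C5 and O4 make a ring of four at the saddle point.

How high did the forecaster put the barrier? The forecaster reasoned that a hydrogen would have to slide over a tight bridge of four atoms. It reasoned that oxygen should meet the carbonyl carbon at an unfavourable angle. The forecaster argued that no acid or metal would help C5 to accept the hydrogen, and that the developing separation of charge should find poor support in a medium without solvent. The forecaster held that the backbone would only keep the two arms near each other. On that reasoning a high barrier was expected.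

Where did it put the hydrogen? The forecaster reasoned that the bonds made and lost are of like kind, so H7 should sit about evenly between C7 and C5. Both of its bonds were expected to be stretched to about the same length. The forecaster concluded that the transition state would be central.

What does the geometry say? The saddle point shows lengths of 1.28 Å for C5-H7 and 2.15 Å for C7-O4 and 1.56 Å for C7-H7 at the transition state.

How far has each bond come? A definition is needed here: by bond order is meant the Wiberg bond order in the IAO basis, by charge the IAO charge, at B3LYP-D3(BJ)/def2-SVP on the data set's geometries. The calculation gives a C5-H7 bond order of 0.56 at the transition state and a C7-H7 bond order of 0.27. For the ring-closing bond and the old carbonyl it gives a C7-O4 bond order of 0.29 and a C5-O4 bond order of 1.29. On the share of each change: C5-H7 has made 59% of its change in bond order, C7-H7 has made 70% of its change in bond order, and C7-O4 has made 27% of its change in bond order. Over the set, on average the three forming and breaking bonds stand at 52% of their change in bond order.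

Where does the charge stand? The calculation puts 0.04 e on H7 and -0.59 e on O4.

Now the energies, and a convention has to be fixed: what follows is electronic energy at B3LYP-D3/TZVP in the gas phase wherever nothing else is named, with each barrier counted from the reactant as the data set optimised it on its own. The energies are the RGD1 data set's own, at B3LYP-D3/TZVP; the set assigned the saddle point to this reaction with a trained classifier and reports no path followed from it at a DFT level; bond orders and charges are ours, at B3LYP-D3(BJ)/def2-SVP on the data set's geometries. The calculation gives a barrier of 58.8 kcal/mol in electronic energy at B3LYP-D3/TZVP in the gas phase (above the reactant as the data set optimised it on its own). Between the two sides it gives a reaction energy of -16.6 kcal/mol in electronic energy at B3LYP-D3/TZVP in the gas phase (between the molecules of the two sides, each as the data set optimised it on its own). For the way back it gives a reverse barrier of 75.4 kcal/mol in electronic energy at B3LYP-D3/TZVP in the gas phase (above the product as the data set optimised it on its own).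

What became of each guess? On the height: the blind forecast of 44.0 kcal/mol for the barrier in electronic energy at B3LYP-D3/TZVP in the gas phase (above the reactant as the data set optimised it on its own) came out 14.8 kcal/mol too low. On the forming bond to hydrogen: the blind forecast of 1.38 Å for C5-H7 at the transition state came out 0.10 Å too long, which counts as a hit. On the breaking bond to hydrogen: the forecast of 1.40 Å for C7-H7 came out 0.16 Å too short. On the look of the saddle point: the blind forecast that the transition state would be central holds: this is a central transition state.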